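`c1ccc(-c2cc[c:1]([N+:5]#[C-:2])cc2)nc1`

The reacting atoms in this drawing are C1, a carbon of a benzene ring, and the two atoms of the isocyano group attached to it, N5 and C2: `c1ccc(-c2cc[c:1]([N+:5]#[C-:2])cc2)nc1>>c1ccc(-c2cc[c:1]([C:2]#[N:5])cc2)nc1`. The step drawn here, read from left to right, is a rearrangement of an isocyanide to a nitrile.

On the left stands `[C-:2]#[N+:5][c:1]1ccc(-c2ccccn2)cc1`, a benzene ring with a pyridine ring at the position across from C1; the single bond between the rings reaches the pyridine carbon next to the pyridine nitrogen. The ring positions on either side of C1 carry only hydrogen. C1 holds the isocyano group through its nitrogen, N5. N5 bears a formal plus charge and the terminal carbon, C2, a formal minus charge, with a triple bond between them. On the right stands `[N:5]#[C:2][c:1]1ccc(-c2ccccn2)cc1`, a benzonitrile with the pyridine ring across from the cyano group. Both molecules contain the same atoms. The new bond is C1-C2, which ties the former terminal carbon to the benzene ring. C1-N5 is lost, so N5 is now the terminal atom. Neither C2 nor N5 bears a formal charge on the product side. One bond forms and one bond breaks, and C1 is an end of both.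

Each reaction energy is the difference between the reactant and the product, each at its lowest located minimum: what the product side has, less what the reactant side has; in this class one molecule becomes another; everything here is at B3LYP-D3(BJ)/def2-SVP in the gas phase, the geometries and harmonic frequencies too; 298.15 K, every species an ideal gas at 1 atm. This step has an electronic reaction energy of -19.3 kcal/mol; in free energy it stands at -18.9 kcal/mol: a correction of +0.4 kcal/mol. Over 14,077 computed steps of every class in which one molecule becomes another (up to 26 non-hydrogen atoms), the correction has a median of 0.0 kcal/mol, and four in five lie between -1.7 kcal/mol and +2.8 kcal/mol; where no class is known, nothing is added to the electronic reaction energy; keep a margin of 2.8 kcal/mol. Set apart as this class, 192 counted steps show a median correction of +0.4 kcal/mol, with +0.1 kcal/mol to +0.5 kcal/mol for four in five; this step's own correction lies inside that range. Knowing the class sharpens the estimate: add 0.4 kcal/mol to the electronic reaction energy of a further step to reach the one in free energy, margin 0.3 kcal/mol, that range's farthest reach from its median; the two margins come from how far the corrections scatter; the error of the level itself is in neither. Worked on this step, the rule by the count of molecules keeps -19.3 kcal/mol; computed: -18.9 kcal/mol; 0.4 kcal/mol apart, inside the count's margin of 2.8 kcal/mol. The class's rule on this step: -19.3 kcal/mol plus 0.4 kcal/mol gives -18.9 kcal/mol, which is the computed value to the tenth; the nearer estimate is the class's.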